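`[OH-:8].C[S+:6](C)[CH2:3]C1CC1`

When people quote "the barrier" for this reaction, which number do they mean?

Several numbers can be correct for one saddle point, so let us walk up to them from the molecules. C3 is a methylene carbon with two neighbours that matter: a cyclopropyl ring on one side and the sulfur S6 on the other. The ring has three carbons. S6 carries two methyl groups and the formal positive charge, and this partner is therefore a cation. The other partner, `[OH-:8]`, is hydroxide, with the negative charge on O8. Written out, the step is `[OH-:8].C[S+:6](C)[CH2:3]C1CC1>>C1CC1[CH2:3][OH:8].C[S:6]C`. Two bonds change: O8-C3 forms and C3-S6 breaks. The left side holds a cation and an anion, and the right side holds two neutral molecules, `OCC1CC1` and `CSC`.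

As drawn, from left to right, this step is a bimolecular nucleophilic substitution at an onium salt by an anion.

Now look at what someone holding only these structures would expect. The forecaster reasoned that sulfur should leave easily because its positive charge would be neutralised on departure. It expected the small ring to hinder the oxygen's approach only slightly. The forecaster thought the ring should also lend a little electron density to the transition state. It expected the continuum to stabilise the oppositely charged reactants strongly, and that should raise the barrier and reduce the energy released. The forecaster argued that the new carbon-oxygen bond and the pairing of opposite charges should still keep the reaction downhill. From all this it guessed one figure for the barrier and one for the reaction energy.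

Before any energy can be quoted, we have to fix the convention. Here the level is ωB97M-V/def2-TZVP//B3LYP-D3(BJ)/ma-def2-SVP (with p functions on hydrogen) in a conductor-like polarizable continuum model of acetonitrile, energies are told in electronic energy and a barrier is measured from the separated molecules, save where something else is named; the geometries were optimised in that medium too.

The calculation finds a barrier that comes to 8.4 kcal/mol above the separated molecules, in electronic energy at ωB97M-V/def2-TZVP//B3LYP-D3(BJ)/ma-def2-SVP (with p functions on hydrogen) in a conductor-like polarizable continuum model of acetonitrile. The blind forecast of 9.0 kcal/mol for the barrier in electronic energy above the separated molecules at ωB97M-V/def2-TZVP//B3LYP-D3(BJ)/ma-def2-SVP (with p functions on hydrogen) in a conductor-like polarizable continuum model of acetonitrile turned out 0.6 kcal/mol too high, which counts as a hit.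

That count starts with the two partners far apart. Take the complex that they form as the zero, and the same saddle point shows a barrier that comes to 21.3 kcal/mol above the complex of the two partners, in electronic energy at ωB97M-V/def2-TZVP//B3LYP-D3(BJ)/ma-def2-SVP (with p functions on hydrogen) in a conductor-like polarizable continuum model of acetonitrile. Counted from the complex of the two partners the barrier in electronic energy at B3LYP-D3(BJ)/ma-def2-SVP (with p functions on hydrogen) in a conductor-like polarizable continuum model of acetonitrile is 7.2 kcal/mol higher than counted from the separated molecules. Keep basis-set superposition in mind: with a double-zeta basis, partners that sit close use each other's basis functions, so the complex and the saddle point both come out a few kcal/mol too low relative to the separated molecules.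

So the zero is one choice you must always ask about, and the method is another. Keep every structure in place and change the method that supplies the energy.

With the saddle point and the minima on both sides kept as optimised at B3LYP-D3(BJ)/ma-def2-SVP (with p functions on hydrogen), the barrier in electronic energy above the separated molecules in a conductor-like polarizable continuum model of acetonitrile comes to 9.7 kcal/mol at B3LYP-D3(BJ)/ma-def2-SVP (with p functions on hydrogen), 4.8 kcal/mol at B3LYP-D3(BJ)/def2-TZVP, 7.3 kcal/mol at PBE0-D3(BJ)/def2-TZVP and 8.4 kcal/mol at ωB97M-V/def2-TZVP.

Last, where does the step lead? The path ends with a reaction energy that comes to -35.4 kcal/mol between the minima at the two ends of the path, in electronic energy at ωB97M-V/def2-TZVP//B3LYP-D3(BJ)/ma-def2-SVP (with p functions on hydrogen) in a conductor-like polarizable continuum model of acetonitrile. Its companion is a reaction energy that comes to -33.0 kcal/mol between the minima at the two ends of the path, in electronic energy at B3LYP-D3(BJ)/ma-def2-SVP (with p functions on hydrogen) in a conductor-like polarizable continuum model of acetonitrile. Counting both sides as separate molecules brings a reaction energy that comes to -46.0 kcal/mol between the separate, relaxed molecules of the two sides, in electronic energy at ωB97M-V/def2-TZVP//B3LYP-D3(BJ)/ma-def2-SVP (with p functions on hydrogen) in a conductor-like polarizable continuum model of acetonitrile. On the overall energy change, the blind forecast of -55.0 kcal/mol for the reaction energy in electronic energy between the separate, relaxed molecules of the two sides at ωB97M-V/def2-TZVP//B3LYP-D3(BJ)/ma-def2-SVP (with p functions on hydrogen) in a conductor-like polarizable continuum model of acetonitrile turned out 9.0 kcal/mol too low.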